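Look first at what sits on the reacting atoms. The diene is `C1CC12[CH:7]=[CH:9][CH:4]=[CH:6]2`: C7, C9, C4 and C6 belong to a five-membered ring, and both C7 and C6 are joined to a spiro carbon that also belongs to a cyclopropane. Its partner is `C/[CH:8]=[CH:2]/[N+](=O)[O-]`, where C8 carries a methyl group and C2 carries the nitro group. What has to happen? C7-C8 forms and C6-C2 forms. C7-C9, C4-C6 and C8-C2 each drop to a single bond, while C9-C4 rises to a double bond. The reacting atoms make a ring of six atoms at the transition state, in the exo shape, and the product is `C[C@H]1[C@H]([N+](=O)[O-])[C@H]2C=C[C@@H]1C21CC1`.

What would you say about the height without a computer? The forecaster reasoned that a diene locked in its ring should pay almost nothing to get ready. It thought that the cyclopropane should matter hardly at all. The forecaster judged that the nitro group would make the alkene willing to react, and that the methyl group on C8 would work against this. For the reaction energy, the forecaster argued that trading two pi bonds for two sigma bonds should release a good deal, and it reasoned that methyl and nitro as neighbours in the product would take a bit of that back.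

Now you need a convention: what follows is electronic energy at ωB97M-V/def2-TZVP on geometries from B3LYP-D3(BJ)/def2-SVP in the gas phase wherever nothing else is named, with each barrier counted from the separated molecules. For this saddle point the calculation gives a barrier in electronic energy above the separated molecules at ωB97M-V/def2-TZVP//B3LYP-D3(BJ)/def2-SVP in the gas phase that comes to 16.8 kcal/mol. On the height, then, the blind forecast of 13.0 kcal/mol for the barrier in electronic energy above the separated molecules at ωB97M-V/def2-TZVP//B3LYP-D3(BJ)/def2-SVP in the gas phase was 3.8 kcal/mol too low. The two sides of the equation are separated by a reaction energy in electronic energy between the separate, relaxed molecules of the two sides at ωB97M-V/def2-TZVP//B3LYP-D3(BJ)/def2-SVP in the gas phase that comes to -28.9 kcal/mol. The blind forecast of -33.0 kcal/mol for the reaction energy in electronic energy between the separate, relaxed molecules of the two sides at ωB97M-V/def2-TZVP//B3LYP-D3(BJ)/def2-SVP in the gas phase was 4.1 kcal/mol too low.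

From where else can you count? The two partners form a complex, and from that zero you get a barrier in electronic energy above the complex of the two partners at ωB97M-V/def2-TZVP//B3LYP-D3(BJ)/def2-SVP in the gas phase that comes to 23.4 kcal/mol. At the geometry's own level, counted from the complex of the two partners the barrier in electronic energy at B3LYP-D3(BJ)/def2-SVP in the gas phase is 9.0 kcal/mol higher than counted from the separated molecules. One caution: in a basis of this size each partner borrows the other's basis functions once the two are close, which lowers the complex and the transition state by a few kcal/mol against the separated molecules (basis-set superposition).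

And what do other levels say of the same geometries? Side by side, on the geometries optimised at B3LYP-D3(BJ)/def2-SVP, the saddle point's and those of the minima on both sides, the barrier in electronic energy above the separated molecules in the gas phase comes to 10.6 kcal/mol at B3LYP-D3(BJ)/def2-SVP, 16.7 kcal/mol at M06-2X/def2-TZVP, 8.0 kcal/mol at PBE0-D3(BJ)/def2-SVP, 18.8 kcal/mol at ωB97X-D/def2-TZVP and 16.8 kcal/mol at ωB97M-V/def2-TZVP. Take the shifts one at a time: set against B3LYP-D3(BJ)/def2-SVP, PBE0-D3(BJ)/def2-SVP//B3LYP-D3(BJ)/def2-SVP lowers the barrier, counted from the separated molecules, by 2.6 kcal/mol, both in electronic energy in the gas phase. Next, set against B3LYP-D3(BJ)/def2-SVP, M06-2X/def2-TZVP//B3LYP-D3(BJ)/def2-SVP raises the barrier, counted from the separated molecules, by 6.2 kcal/mol, both in electronic energy in the gas phase. Finally, set against B3LYP-D3(BJ)/def2-SVP, ωB97X-D/def2-TZVP//B3LYP-D3(BJ)/def2-SVP raises the barrier, counted from the separated molecules, by 8.2 kcal/mol, both in electronic energy in the gas phase.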